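The bonds to make in `[CH:5]#[N+:4][NH-:6].CCOC(=O)C[C:9]#[CH:2]>>CCOC(=O)C[c:9]1[nH:6][n:4][cH:5][cH:2]1` are C5-C2 and N6-C9. As drawn, from left to right, this step is a 1,3-dipolar cycloaddition of a nitrile imine to an alkyne. The nitrile imine is the bare parent, `[CH:5]#[N+:4][NH-:6]`: C5 carries one hydrogen and a triple bond to N4, N4 carries the formal positive charge, and N6, joined to N4 by a single bond, carries the formal negative charge and one hydrogen. The alkyne, `CCOC(=O)C[C:9]#[CH:2]`, is an ethyl ester with a methylene group between its carbonyl carbon and the triple bond. C2 is the end carbon of that triple bond and carries one hydrogen; C9 is the inner carbon and bears the methylene group. The triple bond C5-N4 drops to a double bond. The triple bond C2-C9 also drops to a double bond, with the product written in alternating bonds. That product, `CCOC(=O)C[c:9]1[nH:6][n:4][cH:5][cH:2]1`, is a pyrazole, a five-membered ring of N6, N4, C5, C2 and C9, with no formal charges as drawn. The methylene group of the ester stands on C9, the ring neighbour of N6, which bears the hydrogen. Nothing was optimised in a solvent model: the gas-phase geometries are kept, and the energy in such a model is computed on them as they are; the level is B3LYP-D3(BJ)/def2-SVP throughout, and the kind of energy is electronic; the zero of every barrier is the separated molecules. For this step the calculation gives a barrier of 2.6 kcal/mol in the gas phase and of 7.5 kcal/mol in a conductor-like polarizable continuum model of acetonitrile, a shift of +4.9 kcal/mol with the change of medium. In the class as counted, 341 steps, this change of medium moves the barrier by +2.1 kcal/mol in the median; +1.3 kcal/mol to +3.1 kcal/mol covers eight of ten steps; this step, itself counted, lies above that span. Where a further step of this class comes in, the barrier in the gas phase plus 2.1 kcal/mol serves as the estimate of the one in the conductor-like model of acetonitrile, the margin being 1.0 kcal/mol (so far does the span reach from its median); the margin tells how well the one medium's barrier can stand in for the other's, nothing on the continuum model's accuracy. This step's barrier by the rule is 2.6 kcal/mol plus 2.1 kcal/mol, which is 4.7 kcal/mol; in the conductor-like model of acetonitrile the calculation finds 7.5 kcal/mol, a distance of 2.8 kcal/mol, outside the margin; with nothing added the gap would be 4.9 kcal/mol.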